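How high is the barrier of this step, and which of the numbers quoted for it counts as the barrier?

Start with the drawing: `CO[C:3]1=[C:6](C2CC2)[C@@H:7]2CC[C@H:8]1[C:2]2=[O:4]>>CO[C:3]1=[CH:8]CC[CH:7]=[C:6]1C1CC1.[C-:2]#[O+:4]`. On the left, C3 carries the methoxy group and C6 the cyclopropyl group, and these two carbons share a double bond. C7 is bonded to C6, C8 is bonded to C3, and each of them bears one hydrogen. Two methylene groups link C7 to C8, and the carbonyl carbon C2 bridges the same pair of atoms. Going to the right, C7-C2 and C8-C2 break, and C2 leaves with O4 as carbon monoxide. C7-C6 rises to a double bond, C3-C8 rises to a double bond, C2-O4 rises to a triple bond, and C6-C3 drops to a single bond. The step drawn here, read from left to right, is a cheletropic loss of carbon monoxide from a cyclic ketone to a diene.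

From these structures one would expect a ketone giving way to a stable diatomic and a conjugated diene to release energy. The forecaster expected a clearly downhill reaction, and it judged that the loss of two carbon-carbon sigma bonds would still demand thermal activation.

Now for a number. Unless something else is named, an energy here is an electronic energy at ωB97M-V/def2-TZVP on geometries from B3LYP-D3(BJ)/def2-SVP in the gas phase, and a barrier is counted from the reactant at its lowest located minimum. The calculation gives a 37.8 kcal/mol barrier in electronic energy above the reactant at its lowest located minimum at ωB97M-V/def2-TZVP//B3LYP-D3(BJ)/def2-SVP in the gas phase. The blind forecast of 30.0 kcal/mol for the barrier in electronic energy above the reactant at its lowest located minimum at ωB97M-V/def2-TZVP//B3LYP-D3(BJ)/def2-SVP in the gas phase came out 7.8 kcal/mol too low.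

That figure is the bare electronic one, so the other kinds of energy come next. Zero-point energy comes first, with a 35.5 kcal/mol barrier in electronic energy with zero-point energy above the reactant at its lowest located minimum at ωB97M-V/def2-TZVP//B3LYP-D3(BJ)/def2-SVP in the gas phase. Enthalpy brings a 35.8 kcal/mol barrier in enthalpy above the reactant at its lowest located minimum at ωB97M-V/def2-TZVP//B3LYP-D3(BJ)/def2-SVP in the gas phase. Free energy continues with a 35.0 kcal/mol barrier in free energy (harmonic, 1 atm) above the reactant at its lowest located minimum at ωB97M-V/def2-TZVP//B3LYP-D3(BJ)/def2-SVP in the gas phase. The treatment of the low modes gives a 35.2 kcal/mol barrier in free energy (low modes after Grimme, 1 atm) above the reactant at its lowest located minimum at ωB97M-V/def2-TZVP//B3LYP-D3(BJ)/def2-SVP in the gas phase. The standard state of a free energy is the reference at which the molecules are taken to stand: a fixed pressure for a gas, or a fixed concentration for a dissolved species. With that reference changed, the harmonic treatment gives a 35.0 kcal/mol barrier in free energy (harmonic, 1 M) above the reactant at its lowest located minimum at ωB97M-V/def2-TZVP//B3LYP-D3(BJ)/def2-SVP in the gas phase. The low-mode treatment gives a 35.2 kcal/mol barrier in free energy (low modes after Grimme, 1 M) above the reactant at its lowest located minimum at ωB97M-V/def2-TZVP//B3LYP-D3(BJ)/def2-SVP in the gas phase.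

Now keep the geometries and change the method. With the saddle point and the minima on both sides kept as optimised at B3LYP-D3(BJ)/def2-SVP, the barrier in electronic energy above the reactant at its lowest located minimum in the gas phase comes to 34.2 kcal/mol at B3LYP-D3(BJ)/def2-SVP, 33.0 kcal/mol at B3LYP-D3(BJ)/6-31G(d), 35.1 kcal/mol at M06-2X/def2-TZVP, 39.9 kcal/mol at ωB97X-D/def2-TZVP and 37.8 kcal/mol at ωB97M-V/def2-TZVP. Each of the other levels can be held against the one that made the geometries. Set against B3LYP-D3(BJ)/def2-SVP, B3LYP-D3(BJ)/6-31G(d)//B3LYP-D3(BJ)/def2-SVP lowers the barrier, counted from the reactant at its lowest located minimum, by 1.3 kcal/mol, both in electronic energy in the gas phase. Next, set against B3LYP-D3(BJ)/def2-SVP, M06-2X/def2-TZVP//B3LYP-D3(BJ)/def2-SVP moves the barrier, counted from the reactant at its lowest located minimum, by 0.9 kcal/mol, which counts as about the same, both in electronic energy in the gas phase. Then, set against B3LYP-D3(BJ)/def2-SVP, ωB97X-D/def2-TZVP//B3LYP-D3(BJ)/def2-SVP raises the barrier, counted from the reactant at its lowest located minimum, by 5.7 kcal/mol, both in electronic energy in the gas phase.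

Two solvents remain, each with two continuum models. Going from the gas phase to a conductor-like polarizable continuum model of toluene at B3LYP-D3(BJ)/def2-SVP, in electronic energy, raises the barrier, counted from the reactant at its lowest located minimum, by 1.1 kcal/mol. The second model of that solvent adds its own figure: going from the gas phase to the SMD (solvation model based on density) continuum model of toluene at B3LYP-D3(BJ)/def2-SVP, in electronic energy, raises the barrier, counted from the reactant at its lowest located minimum, by 2.1 kcal/mol. Turning to the other solvent, going from the gas phase to a conductor-like polarizable continuum model of acetonitrile at B3LYP-D3(BJ)/def2-SVP, in electronic energy, raises the barrier, counted from the reactant at its lowest located minimum, by 2.0 kcal/mol. Its second model completes the set: going from the gas phase to the SMD (solvation model based on density) continuum model of acetonitrile at B3LYP-D3(BJ)/def2-SVP, in electronic energy, raises the barrier, counted from the reactant at its lowest located minimum, by 2.8 kcal/mol.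

Where does the step lead? The path ends with a reaction energy in electronic energy between the minima at the two ends of the path at ωB97M-V/def2-TZVP//B3LYP-D3(BJ)/def2-SVP in the gas phase that comes to 3.2 kcal/mol. The geometry's own level has a reaction energy in electronic energy between the minima at the two ends of the path at B3LYP-D3(BJ)/def2-SVP in the gas phase that comes to 5.3 kcal/mol. The step also shows a reaction energy in electronic energy between the separate, relaxed molecules of the two sides at ωB97M-V/def2-TZVP//B3LYP-D3(BJ)/def2-SVP in the gas phase that comes to 5.5 kcal/mol. The blind forecast of -15.0 kcal/mol for the reaction energy in electronic energy between the separate, relaxed molecules of the two sides at ωB97M-V/def2-TZVP//B3LYP-D3(BJ)/def2-SVP in the gas phase came out 20.5 kcal/mol too low.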